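How do the bonds change in `COC(=O)C[C:4]#[N+:1][S-:9].CO[C:8](C)=[CH2:6]>>COC(=O)C[C:4]1=[N:1][S:9][CH2:6][C@:8]1(C)OC`, and how high is the barrier for this step?

Start with the bonds. C4-C8 and S9-C6 are the two that have to be made, and neither exists on the left of the arrow. Nothing has to break outright. C4-N1 is drawn as a triple bond in the reactant and as a double bond in the product, and C8-C6 drops to a single bond.

Now look at each partner as drawn. In `COC(=O)C[C:4]#[N+:1][S-:9]` you can walk along a chain: a methyl ester group, a methylene carbon, then C4, then N1, then S9. C4 is triply bonded to N1, N1 carries a formal positive charge and S9 carries a formal negative charge. So the chain ends in a row of three atoms, and the two ends of that row, C4 and S9, are the atoms that gain a new partner.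

The other partner is `[CH2:6]=[C:8](C)OC`. Here C8 carries a methoxy group and a methyl group, and it is doubly bonded to C6, the methylene end. Those two alkene carbons receive the two ends of the row. Which way round does it go? The product tells you: C4 joins C8, the substituted carbon, and S9 joins C6.

Follow that through to `COC(=O)C[C:4]1=[N:1][S:9][CH2:6][C@:8]1(C)OC`. Five atoms now stand in a ring: C4, N1, S9, C6 and C8. C4 keeps its side chain with the ester group and is doubly bonded to N1. S9 sits between N1 and C6, with a single bond to each. C8 now bears four different groups: the methyl group, the methoxy group, C4 and C6. The product is drawn with no formal charges. The ester group and the methoxy group stay as they were throughout.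

Now for the height of the step.

No structure was relaxed in a solvent: each number there rests on single points at the gas-phase geometries and is set against the gas phase; energies are electronic, at B3LYP-D3(BJ)/def2-SVP, the barrier counted from the complex of the two partners; 0.5 kcal/mol or less counts as about the same.

For the joining of C4 to C8 and of S9 to C6, the calculation finds a barrier of 20.8 kcal/mol in the gas phase.

In acetonitrile the conductor-like model raises the barrier by 1.5 kcal/mol and SMD raises it by 2.1 kcal/mol.

In toluene the conductor-like model raises the barrier by 0.8 kcal/mol and SMD raises it by 1.3 kcal/mol.

Acetonitrile leaves the barrier 0.7 kcal/mol above where toluene leaves it, both in the conductor-like model.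

The charges are IAO charges.

The labelled atoms are C4, N1 and S9 of the row of three and C8 and C6 of the alkene; at them C4-C8 and S9-C6 form, C4-N1 goes from a triple bond as drawn to a double bond, and C8-C6 drops to a single bond.

At the transition state the labelled atoms bear about as much charge, signs aside, as at the reactant end of the path.

Take 100 steps computed alike whose labelled atoms bear about as much charge, signs aside, at the transition state: acetonitrile in the conductor-like model lowers the barrier in 48 of them, leaves it about the same in 35 and raises it in 17; this step is among the 17 with the higher barrier; in SMD acetonitrile raises this step's barrier.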